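Let us start with what is on the board. The reaction as drawn is `CC(C)(C)[N+:4](=[CH2:5])[O-:7].C[CH:2]=[CH2:3]>>CC(C)(C)[N:4]1[CH2:5][CH2:3][C@@H:2](C)[O:7]1`. On the left stands the nitrone `[CH2:5]=[N+:4]([O-:7])C(C)(C)C`: N4 carries a tert-butyl group, a methylene end C5 and the oxygen O7. Beside it stands the alkene `[CH2:3]=[CH:2]C`, with a methylene end C3 and a methyl group on C2. The second member replaces that alkene by `[CH2:3]=[CH:2]CC#N`, and C2 now carries a cyanomethyl group, with the cyano group on the carbon attached to C2. Nothing else differs.

Two bonds form: C5-C3 is one new bond, O7-C2 the other. C5-N4 drops to a single bond, and C3-C2 drops to a single bond. The varied group therefore stands directly on an atom that gains a bond, while C3 carries only hydrogens in both members.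

What does the swap do to the barrier? What happens at the changed carbon, and what happens at the methylene end of the alkene? Where does each member end up?

We need energies now, and here the level is ωB97M-V/def2-TZVP//B3LYP-D3(BJ)/def2-SVP in the gas phase, energies are told in electronic energy and a barrier is measured from the separated molecules, save where something else is named. Going from the methyl member to the cyanomethyl member lowers the barrier in electronic energy above the separated molecules at ωB97M-V/def2-TZVP//B3LYP-D3(BJ)/def2-SVP in the gas phase by 3.4 kcal/mol, from 11.9 kcal/mol to 8.5 kcal/mol.

Now we look at each saddle point. Each transition state is exo, with the reacting atoms in a ring of five atoms. We begin at the changed carbon, with the new bond to oxygen. How long is it in each member? O7-C2 at the transition state of the cyanomethyl member, 2.11 Å, is shorter than that bond at the transition state of the methyl member, 2.16 Å.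

Then the other new bond, at the methylene end of the alkene. The methyl member has 2.13 Å for C5-C3 and 2.16 Å for O7-C2 at the transition state of the methyl member. The cyanomethyl member has 2.11 Å for C5-C3 and 2.11 Å for O7-C2 at the transition state of the cyanomethyl member.

How far has each new bond come in each member? The bond orders are of Wiberg's kind, in the IAO basis, at B3LYP-D3(BJ)/def2-SVP. Setting the two saddle points side by side, the two members are about the same in the C5-C3 distance, the share of its change in bond order that C5-C3 has made and the share of its change in bond order that O7-C2 has made, all at the transition state.

And where does each member end up, once the ring is closed? The reaction energy in electronic energy between the separate, relaxed molecules of the two sides at ωB97M-V/def2-TZVP//B3LYP-D3(BJ)/def2-SVP in the gas phase for the methyl member, -35.9 kcal/mol, and that for the cyanomethyl member, -35.6 kcal/mol, are about the same.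

One further pair of barriers stands beside the first: the barrier in electronic energy above the separated molecules at B3LYP-D3(BJ)/def2-SVP in the gas phase for the cyanomethyl member, 3.4 kcal/mol, is lower than that for the methyl member, 6.9 kcal/mol.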